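`CO[C:1]1=[CH:3][C:5](=O)[C@H:4]1OC(F)(F)F`

Notes to self on this step, so I can rebuild it later from the drawing alone. Start with what sits where. C1 carries the methoxy group, and C4 carries the trifluoromethoxy group along with one hydrogen. C3 lies between C1 and C5 and bears one hydrogen. C5 is the carbonyl carbon, bonded to C3 and to C4. C1 is bonded to C4 as well, which puts C4 next to both the methoxy-bearing carbon and the carbonyl carbon. The reactant has one carbocycle of four atoms, with one double bond inside it.

The step as drawn: `CO[C:1]1=[CH:3][C:5](=O)[C@H:4]1OC(F)(F)F>>CO/[C:1]([CH:3]=[C:5]=O)=[CH:4]\OC(F)(F)F`.

As drawn, from left to right, this step is an electrocyclic ring opening of a cyclobutenone to a vinylketene.

Reading across the arrow, nothing leaves and nothing joins: both sides hold the same atoms. C5-C4 breaks. C5-C3 rises to a double bond, C1-C4 rises to a double bond, and C3-C1 drops to a single bond. That makes one bond broken, none formed, and three that shift in order. On the right, C5 has only C3 and its oxygen as neighbours. C1 keeps the methoxy group and C4 keeps the trifluoromethoxy group. C4 is a drawn stereocentre on the left, and on the right it is an alkene carbon.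

What should one make of this before any number? From the structures one would expect a single concerted motion with no intermediate, with C5-C4 lengthening as the ketene takes shape. The forecaster reasoned that the methoxy group on C1 would push electron density into the ring alkene and make the ring more willing to open. It argued that the same group should stabilise the vinylketene by conjugation. The forecaster thought the trifluoromethoxy group would be a weaker donor than a plain alkoxy group. It expected the inductive pull of that group to strengthen C5-C4 slightly, so it should do little for the barrier. The forecaster reasoned that the overall step would be exothermic, and that this would move the transition state toward the reactant side. At the saddle C5-C4 would then be only partly stretched and the ketene only partly formed. It expected an early transition state, one stage, and a barrier below what an unsubstituted ring would need.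

Now the path itself, from the reactant end. What follows is electronic energy at B3LYP-D3(BJ)/def2-SVP in the gas phase wherever nothing else is named, with each barrier counted from the minimum at the reactant end of the path. By bond order is meant the Wiberg bond order in the IAO basis, by charge the IAO charge. The one bond to keep an eye on along the climb is C5-C4, the bond that breaks.

At 50% of the stretch of the path in which the bonds change the electronic energy at B3LYP-D3(BJ)/def2-SVP in the gas phase is 20.1 kcal/mol above the minimum at the reactant end of the path, with C5-C4 at 1.99 Å (bond order 0.56).

Where does the top of the path lie? The transition state comes at 62% of the stretch of the path in which the bonds change. Now the bond that breaks, on that same scale: C5-C4 is half changed at 57% of that stretch. The blind forecast that the transition state would be early does not hold: judged by how far the bond changes have come, the transition state is late.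

How high is the top? The saddle point stands at a 22.1 kcal/mol barrier in electronic energy above the minimum at the reactant end of the path at B3LYP-D3(BJ)/def2-SVP in the gas phase. Right beside it comes a 25.5 kcal/mol barrier in electronic energy above the minimum at the reactant end of the path at ωB97M-V/def2-TZVP//B3LYP-D3(BJ)/def2-SVP in the gas phase. On the height of the saddle, the blind forecast of 26.0 kcal/mol for the barrier in electronic energy above the minimum at the reactant end of the path at B3LYP-D3(BJ)/def2-SVP in the gas phase came out 3.9 kcal/mol too high. The blind forecast that the path would run in one stage holds: the path runs in one stage.

The next place to look is C5-C4 beyond the saddle.

At 75% of the stretch of the path in which the bonds change the electronic energy at B3LYP-D3(BJ)/def2-SVP in the gas phase is 19.9 kcal/mol above the minimum at the reactant end of the path, with C5-C4 at 2.32 Å (bond order 0.20). The point at 75% of that stretch is not the path's end: its energy stands 13.5 kcal/mol above the minimum at the product end of the path. The calculation gives a reaction energy of 6.4 kcal/mol in electronic energy between the minima at the two ends of the path at B3LYP-D3(BJ)/def2-SVP in the gas phase. The blind forecast that the step would be exothermic does not hold at this level: between these minima the step runs uphill.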